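The forecaster had only the drawn structures, the list of bonds that change, and the method to be used. It had no geometry, no energy and no bond order from any calculation. The starting material is `C/C(O)=[C:4](/O)[CH:8](C)[C-:2]=[NH2+:9]`, and the product is `C/C(O)=[C:4](O)\[C:2]([NH2:9])=[CH:8]\C`. In the reactant, C8 is a saturated carbon that carries a methyl group, the enediol carbon C4 and the carbon C2, which is drawn with a negative charge next to a positively charged nitrogen N9. In the step, the C4-C8 bond breaks and a new bond C4-C2 forms. C4, C8 and C2 are the three atoms of the ring at the transition state. In the drawn product, C2-C8 rises to a double bond and C2-N9 drops to a single bond.

The forecaster reasoned that C2 would behave like a carbene carbon bearing an amino group. It thought that the step would be a shift of the alkenyl carbon from the neighbouring carbon onto that centre. The forecaster pictured the migrating group bridging the two carbons and leaning toward an empty orbital on the carbene carbon. It reasoned that the two hydroxyl groups should help that bridging. The forecaster argued that donation from nitrogen would partly fill the empty orbital and should push the barrier up. It expected the two effects to balance at a middling barrier. The forecaster also reasoned that the step should release a lot of energy, since a carbon-carbon double bond would be gained and the carbene would be gone. It expected the transition state to come early for that reason. The forecaster pictured the breaking bond as somewhat stretched, and it expected the new contact to be still long.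

Now to the geometry that the calculation finds. At the start, the calculation gives a C4-C8 distance of 1.52 Å at the reactant end of the path. At the saddle point it gives 1.54 Å for C4-C2 and 1.78 Å for C4-C8 at the transition state. The new bond ends at a C4-C2 distance of 1.47 Å at the product end of the path. The saddle point has a single imaginary frequency of 336i cm-1, and of the stretching of the two forming and breaking bonds in the imaginary mode, C4-C8 makes up 96%.

How far have the two bonds changed at that point? A word on the bookkeeping: the bond orders are of Wiberg's kind, in the IAO basis and the charges are IAO charges, at B3LYP-D3(BJ)/def2-SVP. The calculation gives a bond order of 0.84 for C4-C2 at the transition state and a bond order of 0.54 for C4-C8. Counted as progress, C4-C2 has covered 78% of the way to its product bond order, while C4-C8 has covered 45% of the way to its product bond order. As for the sequence, along the path C4-C8 lags behind C4-C2. The other two bonds of the list show a bond order of 1.27 for C2-C8 at the transition state and a bond order of 1.11 for C2-N9. As for the course of the whole event, the path runs in one stage.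

The charges on the three ring atoms can be followed as well. The calculation puts C4 with a charge of 0.09 e at the reactant end of the path and C4 with a charge of 0.17 e at the transition state. For the receiving carbon it gives C2 with a charge of -0.14 e at the reactant end of the path and C2 with a charge of -0.17 e at the transition state.

The question of height comes next, and it needs a convention: what follows is electronic energy at ωB97M-V/def2-TZVP on geometries from B3LYP-D3(BJ)/def2-SVP in the gas phase wherever nothing else is named, with each barrier counted from the minimum at the reactant end of the path. The calculation gives a 24.2 kcal/mol barrier in electronic energy above the minimum at the reactant end of the path at ωB97M-V/def2-TZVP//B3LYP-D3(BJ)/def2-SVP in the gas phase. For the whole step it gives a reaction energy of -35.1 kcal/mol in electronic energy between the minima at the two ends of the path at ωB97M-V/def2-TZVP//B3LYP-D3(BJ)/def2-SVP in the gas phase.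

That leaves the four guesses, one at a time. On the height of the climb, the blind forecast of 22.0 kcal/mol for the barrier in electronic energy above the minimum at the reactant end of the path at ωB97M-V/def2-TZVP//B3LYP-D3(BJ)/def2-SVP in the gas phase came out 2.2 kcal/mol too low. On the bond that is being made, the blind forecast of 2.05 Å for C4-C2 at the transition state came out 0.51 Å too long. On the bond that is being given up, the forecast of 1.78 Å for C4-C8 came out exactly right, which counts as a hit. On where the saddle point lies along the way, the blind forecast that the transition state would be early does not hold: the transition state is late.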